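`C([CH:4]=[CH2:1])N(C(=O)C1CCN(C/C=C/c2ccccc2)CC1)c1[c:9]c(c(N)cc1OC)Cl`

The bonds on the board today are C1-C9 and C1-C4, and we read them from this drawing: `C([CH:4]=[CH2:1])N(C(=O)C1CCN(C/C=C/c2ccccc2)CC1)c1[c:9]c(c(N)cc1OC)Cl>>O(c1c2N(C[CH:4][CH2:1][c:9]2c(Cl)c(c1)N)C(C1CCN(C/C=C/c2ccccc2)CC1)=O)C`. C1-C9 is a new bond, between the terminal methylene carbon C1 of the allyl group and the ring carbon C9. C1-C4 falls to a single bond. This is a six-membered ring closure by an aryl radical on an allyl group.

Now let us see which groups stand around the reacting atoms. In the reactant, C9 carries the unpaired electron. One ring neighbour of C9 bears the chlorine. The other bears the amide nitrogen, and that nitrogen holds the allyl group through a methylene bonded to C4. The amino and methoxy groups stand elsewhere on the same ring. In the product, the unpaired electron stands on C4, and C1 is a ring methylene bonded to C9.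

So we have two questions about the saddle point. How far apart are C1 and C9 there, and how long is C1-C4? The calculation yields C1-C9 measuring 2.36 Å in the transition structure, beside a C1-C4 separation of 1.34 Å in the transition state. Let us write the reactant's value next to that: we have C1-C4 of length 1.32 Å at the path's start. And what do we read for the closed ring? There we have C1-C9 measuring 1.51 Å at the path's end and a C1-C4 distance of 1.49 Å at the product end.

Now for energies: the measure is gas-phase free energy (298 K, 1 atm, low modes treated after Grimme), from the starting minimum. A neural network potential named OrbMol v2 provided coordinates and energies. How high is this step? We get a barrier that comes to 4.0 kcal/mol. And where does it end on the energy scale? The ring closure carries a -37.7 kcal/mol reaction energy from one end of the path to the other. A single initial conformer stands behind the barrier. The potential was fitted to ωB97M-V/def2-TZVPD.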